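`c1coc([CH2:8]/[CH:5]=[CH:3]\[CH:2]=[CH:7]/[CH:4]=[CH2:9])n1>>c1coc(/[CH:8]=[CH:5]/[CH:3]=[CH:2]\[CH:7]=[CH:4]/[CH3:9])n1`

`Fc1ccc([CH2:8]/[CH:5]=[CH:3]\[CH:2]=[CH:7]/[CH:4]=[CH2:9])cc1>>Fc1ccc(/[CH:8]=[CH:5]/[CH:3]=[CH:2]\[CH:7]=[CH:4]/[CH3:9])cc1`

Taken from left to right as drawn, the one reaction is a [1,7]-sigmatropic hydrogen shift and so is the other.

Single change between the two structures: the group on C8, an oxazol-2-yl ring in the oxazol-2-yl member and a 4-fluorophenyl ring in the 4-fluorophenyl member. Left-hand side, both members: an open carbon chain running C8, C5, C3, C2, C7, C4, C9, with three double bonds alternating with single bonds. C8 is a saturated carbon carrying H8 and the ring, and C9 is a methylene end. Right-hand side, both members: the same seven carbons, now with a methyl end at C9 that holds H8, and with the ring on the double-bonded carbon C8.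

What changes, for both: H8-C9 forms and H8-C8 breaks. C8-C5, C3-C2 and C7-C4 each rise to a double bond. C5-C3, C2-C7 and C4-C9 each drop to a single bond.

On both sides the ring sits directly on C8, an atom whose bonds change, six chain bonds away from C9. In the oxazol-2-yl member, C8 is joined to the ring carbon between oxygen and nitrogen. In the 4-fluorophenyl member, the fluorine stands further off, on the ring carbon opposite the one joined to C8.

Right-hand side less left-hand side, taken between the reactant and the product, each at its lowest located minimum: that is either member's reaction energy; reactants and products keep the structures optimised at B3LYP-D3(BJ)/def2-SVP, where their harmonic frequencies are computed as well; the reaction energies compared come from the single level B3LYP-D3(BJ)/def2-SVP, for the gas phase; lower means further towards the negative; at 1.0 kcal/mol or less apart, two reaction energies are too close to call; each free energy is that of ideal gases at 1 atm and 298.15 K.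

In electronic energy, -9.0 kcal/mol is computed as the reaction energy of the oxazol-2-yl member, -7.8 kcal/mol as that of the 4-fluorophenyl member, so that the oxazol-2-yl member lies 1.2 kcal/mol lower.

The oxazol-2-yl member's reaction energy in free energy amounts to -9.0 kcal/mol, the 4-fluorophenyl member's to -7.5 kcal/mol: the oxazol-2-yl member is lower in reaction energy by 1.5 kcal/mol.

The difference, the 4-fluorophenyl member's reaction energy less the oxazol-2-yl member's, is what a formal exchange would cost or give: the 4-fluorophenyl member's reaction forwards together with the oxazol-2-yl member's backwards.

The shifts from electronic energy to free energy are 0.0 kcal/mol (the oxazol-2-yl member) and +0.3 kcal/mol (the 4-fluorophenyl member); that takes the difference from +1.2 kcal/mol to +1.5 kcal/mol: a change of 0.3 kcal/mol.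

The count for this class covers 140 pairs built from 63 reactions: by size, reaction energies shift by 0.3 kcal/mol in the median and differences change by 0.5 kcal/mol; eight in ten differences change by no more than 0.8 kcal/mol; for the 90 pairs that can be ranked in electronic energy, the ranking in free energy is the same in 80, reversed in none and too close to call in 10; this pair is part of that count.

For a pair of the class that was not counted, take the difference as it stands in electronic energy and use that value in free energy: eight pairs out of ten stay within 0.8 kcal/mol; the lower member stays the lower in 80 of 90 pairs that can be ranked; single reaction energies are shifted no more than differences in this class: 0.3 kcal/mol against 0.5 kcal/mol in the median; what is measured is the change of the kind of energy, not the error of the harmonic treatment.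

For this pair the rule is off by 0.3 kcal/mol, a miss within the 0.8 kcal/mol that covers eight pairs in ten; the oxazol-2-yl member stays the lower member, in electronic energy and in free energy.

How often such an estimate holds was counted on some computed cases of the class; for further cases it may hold less often.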